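Which groups sit on the reacting atoms? The reaction as drawn is `C[C:2]#[N+:5][CH-:8][C:9](C)=[C:3](C)[CH3:7]>>C/[CH:2]=[N:5]/[CH:8]=[C:9](/C)[C:3](C)=[CH2:7]`. C2 carries a methyl group and a triple bond to N5, which bears the positive charge. C8 bears one hydrogen and the negative charge, and C9 bears a methyl group. C7 is a methyl group on C3, which also holds another methyl group and a double bond to C9.

What is this step? The step drawn here, read from left to right, is a [1,6] shift of hydrogen from a methyl group, cis to the dipole on the far carbon of the vinyl group, to the nitrile carbon of a C-vinyl nitrile ylide, giving a 2-azatriene.

Which bonds change? The H7-C7 bond breaks and the H7-C2 bond forms. C7-C3 rises to a double bond, C3-C9 drops to a single bond, and C9-C8 rises to a double bond.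

What is new in the product? C2 now bears the former H7 beside its methyl group and has a double bond to nitrogen, C7 is a methylene end, and neither formal charge remains.

B3LYP-D3(BJ)/def2-SVP, gas phase, for energies, geometries and harmonic frequencies alike; in this class one molecule passes through the saddle point, and both barriers count from the reactant at its lowest located minimum. No vibration is ever at rest; what all of them keep at absolute zero is the zero-point energy, and its change enters the barrier. A barrier of 10.3 kcal/mol with zero-point energy stands beside this step's electronic barrier of 12.5 kcal/mol: the correction is -2.2 kcal/mol. The class is counted over 166 steps: their median correction is -2.2 kcal/mol, and four in five of them fall between -2.5 kcal/mol and -2.0 kcal/mol; the step told here lies inside that range. A margin of 0.3 kcal/mol around the electronic barrier less 2.2 kcal/mol took in at least four in five of these steps: keep it for a further step. Checked on this step itself: 10.3 kcal/mol from the rule, 10.3 kcal/mol from the calculation, a distance of 0.0 kcal/mol, inside the margin.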